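`C[c:2]1[n:4][n:1][n:6](C2CCCC2)[n:7]1`

How much does the barrier of this step differ when I move from one level of theory to another?

Start with the groups on the ring. The ring has five atoms, C2, N4, N1, N6 and N7; a methyl group sits on C2, and a cyclopentyl group sits on N6. The step as drawn is `C[c:2]1[n:4][n:1][n:6](C2CCCC2)[n:7]1>>C[C:2]#[N+:7][N-:6]C1CCCC1.[N:4]#[N:1]`. Reading the two sides, you see that C2-N4 breaks and N6-N1 breaks in the same step. N1 and N4 leave as dinitrogen, and the methyl group and the cyclopentyl group both stay in the other product, where C2, N7 and N6 form an open chain.

The step drawn here, read from left to right, is a loss of dinitrogen from a 2,5-disubstituted tetrazole to a nitrile imine.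

The saddle point and the minima on both sides were optimised at B3LYP-D3(BJ)/def2-SVP in the gas phase, and each further level here is a single point on those geometries. So two questions are open. How high is the barrier at the geometry's own level, and what does each further level give for this saddle point?

Barriers are counted from the minimum at the reactant end of the path; unless something else is named they are given in electronic energy, in the gas phase, at B3LYP-D3(BJ)/def2-SVP. For the step itself, the calculation gives a barrier of 44.4 kcal/mol in electronic energy above the minimum at the reactant end of the path at B3LYP-D3(BJ)/def2-SVP in the gas phase. Beside that barrier stands a reaction energy in electronic energy between the minima at the two ends of the path at B3LYP-D3(BJ)/def2-SVP in the gas phase that comes to 24.5 kcal/mol.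

Now keep the functional and change the basis set. On those geometries the step has a barrier of 40.8 kcal/mol in electronic energy above the minimum at the reactant end of the path at B3LYP-D3(BJ)/def2-TZVP//B3LYP-D3(BJ)/def2-SVP in the gas phase. The two ends of the path then show a reaction energy in electronic energy between the minima at the two ends of the path at B3LYP-D3(BJ)/def2-TZVP//B3LYP-D3(BJ)/def2-SVP in the gas phase that comes to 18.8 kcal/mol. In electronic energy in the gas phase, the change from B3LYP-D3(BJ)/def2-SVP to B3LYP-D3(BJ)/def2-TZVP//B3LYP-D3(BJ)/def2-SVP lowers the barrier, counted from the minimum at the reactant end of the path, by 3.6 kcal/mol.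

What happens with another functional on that basis set? The answer is a barrier of 50.6 kcal/mol in electronic energy above the minimum at the reactant end of the path at M06-2X/def2-TZVP//B3LYP-D3(BJ)/def2-SVP in the gas phase. For the ends of the path there is a reaction energy in electronic energy between the minima at the two ends of the path at M06-2X/def2-TZVP//B3LYP-D3(BJ)/def2-SVP in the gas phase that comes to 22.9 kcal/mol. In electronic energy in the gas phase, the change from B3LYP-D3(BJ)/def2-SVP to M06-2X/def2-TZVP//B3LYP-D3(BJ)/def2-SVP raises the barrier, counted from the minimum at the reactant end of the path, by 6.3 kcal/mol.

A third functional comes with two basis sets, so take them one at a time. On the basis set used in the last two levels, the same geometries yield a barrier of 51.8 kcal/mol in electronic energy above the minimum at the reactant end of the path at ωB97X-D/def2-TZVP//B3LYP-D3(BJ)/def2-SVP in the gas phase. Its companion is a reaction energy in electronic energy between the minima at the two ends of the path at ωB97X-D/def2-TZVP//B3LYP-D3(BJ)/def2-SVP in the gas phase that comes to 27.0 kcal/mol. In electronic energy in the gas phase, the change from B3LYP-D3(BJ)/def2-SVP to ωB97X-D/def2-TZVP//B3LYP-D3(BJ)/def2-SVP raises the barrier, counted from the minimum at the reactant end of the path, by 7.4 kcal/mol.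

Last comes the remaining basis set with that third functional. Here the saddle point stands at a barrier of 51.4 kcal/mol in electronic energy above the minimum at the reactant end of the path at ωB97X-D/6-311+G(d,p)//B3LYP-D3(BJ)/def2-SVP in the gas phase. The ends of the path give a reaction energy in electronic energy between the minima at the two ends of the path at ωB97X-D/6-311+G(d,p)//B3LYP-D3(BJ)/def2-SVP in the gas phase that comes to 28.0 kcal/mol. In electronic energy in the gas phase, the change from B3LYP-D3(BJ)/def2-SVP to ωB97X-D/6-311+G(d,p)//B3LYP-D3(BJ)/def2-SVP raises the barrier, counted from the minimum at the reactant end of the path, by 7.0 kcal/mol.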